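I start with the two molecules as drawn. In `C[CH:6]=[N+:3]=[N-:9]`, C6 carries a methyl group and one hydrogen. It is bonded to N3, which bears the plus charge, and N9 at the end of the chain bears the minus charge. In `CS(=O)(=O)[C:7](C)=[CH2:4]`, C7 carries a methyl group and a methylsulfonyl group, and C4 is a bare methylene end.

Now I write the whole step: `C[CH:6]=[N+:3]=[N-:9].CS(=O)(=O)[C:7](C)=[CH2:4]>>CS(=O)(=O)[C@@:7]1(C)[N:9]=[N:3][C@@H:6](C)[CH2:4]1`. I read the new connections off the product. C6-C4 forms, joining the methyl-bearing carbon to the methylene end. N9-C7 forms, placing the end nitrogen on the carbon with the sulfonyl group. C6-N3 drops to a single bond. C4-C7 drops to a single bond. The product `C[C@H:6]1[CH2:4][C@@:7](C)(S(C)(=O)=O)[N:9]=[N:3]1` has a ring of five atoms: C7, N9, N3, C6 and C4. As drawn, C7 and C6 are stereocentres, each with four different neighbours.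

As drawn, from left to right, this step is a 1,3-dipolar cycloaddition of a diazo compound to an alkene.

At the saddle point the reacting atoms form a ring of five atoms. I take that saddle point, and the minima on both sides, as optimised at B3LYP-D3(BJ)/def2-SVP. Every other level here is a single point on those structures.

Three questions are open. How high is the saddle point? What is the reaction energy? How far do these numbers differ from level to level?

I fix the setting now. The setting, unless another is named: electronic energy, B3LYP-D3(BJ)/def2-SVP, the gas phase, with a barrier measured from the separated molecules.

I begin with the geometry's own level. The calculation gives a barrier of 3.3 kcal/mol in electronic energy above the separated molecules at B3LYP-D3(BJ)/def2-SVP in the gas phase. For the two sides of the step I write down a reaction energy of -41.3 kcal/mol in electronic energy between the separate, relaxed molecules of the two sides at B3LYP-D3(BJ)/def2-SVP in the gas phase.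

Next I change the basis set and take B3LYP-D3(BJ)/def2-TZVP. Here the saddle point comes out with a barrier of 6.9 kcal/mol in electronic energy above the separated molecules at B3LYP-D3(BJ)/def2-TZVP//B3LYP-D3(BJ)/def2-SVP in the gas phase. For the two sides I note a reaction energy of -34.6 kcal/mol in electronic energy between the separate, relaxed molecules of the two sides at B3LYP-D3(BJ)/def2-TZVP//B3LYP-D3(BJ)/def2-SVP in the gas phase. I settle the shift straight away: in electronic energy in the gas phase, the change from B3LYP-D3(BJ)/def2-SVP to B3LYP-D3(BJ)/def2-TZVP//B3LYP-D3(BJ)/def2-SVP raises the barrier, counted from the separated molecules, by 3.6 kcal/mol.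

Now I change the functional and take PBE0-D3(BJ)/def2-SVP. The saddle point now has a barrier of 2.9 kcal/mol in electronic energy above the separated molecules at PBE0-D3(BJ)/def2-SVP//B3LYP-D3(BJ)/def2-SVP in the gas phase. For the two sides I record a reaction energy of -48.8 kcal/mol in electronic energy between the separate, relaxed molecules of the two sides at PBE0-D3(BJ)/def2-SVP//B3LYP-D3(BJ)/def2-SVP in the gas phase. One shift remains, and I close with it: in electronic energy in the gas phase, the change from B3LYP-D3(BJ)/def2-SVP to PBE0-D3(BJ)/def2-SVP//B3LYP-D3(BJ)/def2-SVP moves the barrier, counted from the separated molecules, by 0.4 kcal/mol: the two values count as about the same. Outside that comparison, ωB97M-V/def2-TZVP, which benchmarks usually find more accurate, gives this step a barrier of 7.9 kcal/mol and a reaction energy of -44.4 kcal/mol on the same geometries.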